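`CCC[C@:1]12[CH:3]=[CH:2][C@H:5]([CH2:11][CH2:4]1)[C:6](C#N)=[C:10]2C#N`

Start with the groups on the left of the drawing: a propyl chain on C1, one hydrogen on C5, and cyano groups on C10 and C6, the carbons next to those two. The drawing in full: `CCC[C@:1]12[CH:3]=[CH:2][C@H:5]([CH2:11][CH2:4]1)[C:6](C#N)=[C:10]2C#N>>CCC[c:1]1[cH:3][cH:2][cH:5][c:6](C#N)[c:10]1C#N.[CH2:11]=[CH2:4]`. The step drawn here, read from left to right, is a retro-Diels-Alder loss of an alkene from a bicyclooctadiene to an arene. The reactant is one bicyclic molecule, `CCC[C@:1]12[CH:3]=[CH:2][C@H:5]([CH2:11][CH2:4]1)[C:6](C#N)=[C:10]2C#N`, with three bridges running between C1 and C5. C3 and C2 form one bridge, joined by a double bond. C10 and C6 form the second, also joined by a double bond, and they carry the cyano groups. C4 and C11 form the third, joined by a single bond, and each of them bears two hydrogens and no other group. The right side holds two molecules. One is `CCC[c:1]1[cH:3][cH:2][cH:5][c:6](C#N)[c:10]1C#N`, a substituted benzene built from the six carbons C1, C3, C2, C5, C6 and C10. The other is `[CH2:11]=[CH2:4]`, ethene, built from C4 and C11. Two bonds break: C1-C4 and C5-C11. C1-C4 ends at a carbon with no hydrogen, and C5-C11 ends at a carbon with one. C11-C4 rises to a double bond. C1-C3, C1-C10, C2-C5 and C5-C6, drawn single on the left, gain double-bond character as bonds of the new benzene ring. C3-C2 and C6-C10 are drawn double on the left and stand as bonds of that ring on the right. In this class one molecule becomes two; energies, geometries and harmonic frequencies alike come from B3LYP-D3(BJ)/def2-SVP, gas phase; for both reaction energies the reactant side's energy is taken off the product side's: a difference between the separate, relaxed molecules of the two sides. A correction of -4.4 kcal/mol leads from this step's reaction energy of 0.4 kcal/mol in electronic energy to -4.0 kcal/mol with zero-point energy. Every vibration keeps some energy even at absolute zero, its zero-point energy; one molecule ends as two, so some vibrations have turned into free motion, and the product side holds less zero-point energy. Leaving the class aside and counting all 8,144 computed steps in which one molecule becomes two, none larger than 24 non-hydrogen atoms, the middle one of the corrections is -3.8 kcal/mol; four in five stay between -5.0 kcal/mol and -2.4 kcal/mol; so a step of no known class is estimated by its electronic reaction energy less 3.8 kcal/mol, with 1.4 kcal/mol as the margin. -4.4 kcal/mol is the median correction of 149 counted steps of this one class; four in five of them lie from -4.9 kcal/mol to -3.6 kcal/mol; this step lies inside that range. On a further step of the class the estimate of the reaction energy with zero-point energy is its electronic reaction energy less 4.4 kcal/mol, give or take 0.8 kcal/mol, as far as that range reaches from the median; the margins told here describe the correction's spread, not the reaction energy's accuracy. On this step the coarser rule gives -3.4 kcal/mol against -4.0 kcal/mol computed: 0.6 kcal/mol apart, inside the coarser rule's margin of 1.4 kcal/mol. The class's rule on this step: 0.4 kcal/mol less 4.4 kcal/mol gives -4.0 kcal/mol, which is the computed value to the tenth; here the class's rule comes nearer.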